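In `C[c:11]1[n:1][n:6][cH:7][n:3][n:10]1.COC[C:4]#[CH:9]>>COC[C:4]1=[CH:9][C@:11]2(C)[N:1]=[N:6][C@H:7]1[N:3]=[N:10]2`, which bonds have to be made and which broken?

Two bonds have to be made: C11-C9 and C7-C4. The step drawn here, read from left to right, is a Diels-Alder reaction of an azine with an alkyne.

On the left stands the azine, a six-membered ring of C11, N1, N6, C7, N3 and N10: four nitrogens and two carbons, with the nitrogens in two adjacent pairs, N1 beside N6 and N3 beside N10. C11 carries a methyl group and C7 a hydrogen. Beside it stands the alkyne, with the triple bond C9-C4; C9 carries a hydrogen and C4 a methoxymethyl group. On the right stands one bicyclic molecule. C11 and C7 are its bridgeheads, joined by three bridges of two atoms each: C9 and C4, N1 and N6, N3 and N10. In this product C9-C4, N1-N6 and N10-N3 are drawn as double bonds, while C11-N1, C11-N10, N6-C7 and N3-C7 are drawn as single bonds. Nothing has to be broken outright: every pair of atoms bonded on the left is still bonded on the right, at these orders. C11 now has four neighbours: its methyl carbon, C9, N1 and N10. C7 has its hydrogen, C4, N6 and N3.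

A reaction energy is the difference between the separate, relaxed molecules of the two sides; both levels are run on one set of geometries, from B3LYP-D3(BJ)/def2-SVP; the energies are electronic, in the gas phase. From M06-2X/def2-TZVP to ωB97M-V/def2-TZVP this step's reaction energy goes from -37.8 kcal/mol to -40.6 kcal/mol; that is a shift of -2.8 kcal/mol. For this class (182 counted steps), the shift has its median at -3.1 kcal/mol; -4.0 kcal/mol to -2.2 kcal/mol holds eight of ten; this step, one of those counted, lies inside that span. For a further step of this class, the class's rule gives that step's reaction energy at ωB97M-V/def2-TZVP as the one at M06-2X/def2-TZVP less 3.1 kcal/mol; 0.9 kcal/mol is the margin, that span's farthest reach from its median; the margin tells how well the one level can stand in for the other in this class, not how accurate either is. Worked on this step, -37.8 kcal/mol less 3.1 kcal/mol makes -40.9 kcal/mol; the value computed at ωB97M-V/def2-TZVP is -40.6 kcal/mol, a gap of 0.3 kcal/mol, inside the margin; taken over unchanged, the value at M06-2X/def2-TZVP would lie 2.8 kcal/mol from the one at ωB97M-V/def2-TZVP.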